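Question: for the hydrogen shift `O=[N+]([O-])c1ccc([C@@H:2]2C[CH:6]=[CH:5][CH:3]=[CH:7]2)cc1>>O=[N+]([O-])c1ccc([C:2]2=[CH:7][CH:3]=[CH:5][CH2:6]C2)cc1`, how high is the barrier, and how does the number depend on what is meant by it?

Answer. In the reactant `O=[N+]([O-])c1ccc([C@H:2]2[CH:7]=[CH:3][CH:5]=[CH:6]C2)cc1`, C2 is a saturated ring carbon that carries H2 and the nitrophenyl group. Next to it stands C7, one end of the diene that runs through C3 and C5 to C6. H2-C2 breaks and H2-C6 forms. C2-C7 rises to a double bond, C7-C3 drops to a single bond, C3-C5 rises to a double bond, and C5-C6 drops to a single bond. In the product `O=[N+]([O-])c1ccc(C2=CC=CCC2)cc1` the nitrophenyl group sits on a carbon of the diene.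

The forecaster pictured a single cyclic transition state with the hydrogen bridging C2 and C6. It reasoned that the allylic and benzylic position of the migrating hydrogen should trim the barrier against that of the unsubstituted ring. The forecaster expected the step to release energy, because the aryl ring and the diene would become one conjugated system in the product.

A convention comes before any energy: unless something else is named, an energy here is an electronic energy at ωB97M-V/def2-TZVP on geometries from B3LYP-D3(BJ)/def2-SVP in the gas phase, and a barrier is counted from the reactant at its lowest located minimum. The saddle point then stands at a barrier in electronic energy above the reactant at its lowest located minimum at ωB97M-V/def2-TZVP//B3LYP-D3(BJ)/def2-SVP in the gas phase that comes to 41.2 kcal/mol. The blind forecast of 34.0 kcal/mol for the barrier in electronic energy above the reactant at its lowest located minimum at ωB97M-V/def2-TZVP//B3LYP-D3(BJ)/def2-SVP in the gas phase came out 7.2 kcal/mol too low. On the energy of the step, the blind forecast of -5.0 kcal/mol for the reaction energy in electronic energy between the separate, relaxed molecules of the two sides at ωB97M-V/def2-TZVP//B3LYP-D3(BJ)/def2-SVP in the gas phase came out 1.6 kcal/mol too low, which counts as a hit.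

Now the kind of energy. With vibrations included, going from electronic energy to electronic energy with zero-point energy at B3LYP-D3(BJ)/def2-SVP in the gas phase lowers the barrier, counted from the reactant at its lowest located minimum, by 3.5 kcal/mol. For the thermal step, going from electronic energy to enthalpy at B3LYP-D3(BJ)/def2-SVP in the gas phase lowers the barrier, counted from the reactant at its lowest located minimum, by 3.7 kcal/mol. The calculation also has a barrier in free energy (harmonic, 1 atm) above the reactant at its lowest located minimum at ωB97M-V/def2-TZVP//B3LYP-D3(BJ)/def2-SVP in the gas phase that comes to 38.2 kcal/mol. With the other treatment of low modes one finds a barrier in free energy (low modes after Grimme, 1 atm) above the reactant at its lowest located minimum at ωB97M-V/def2-TZVP//B3LYP-D3(BJ)/def2-SVP in the gas phase that comes to 38.0 kcal/mol. The standard state of a free energy for dissolved species is a fixed concentration of one mole per litre in place of a fixed pressure. Quoted that way, the step has a barrier in free energy (harmonic, 1 M) above the reactant at its lowest located minimum at ωB97M-V/def2-TZVP//B3LYP-D3(BJ)/def2-SVP in the gas phase that comes to 38.2 kcal/mol.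

Next the level of theory: keeping the structures of the saddle point and of the minima on both sides as B3LYP-D3(BJ)/def2-SVP gave them, the barrier in electronic energy above the reactant at its lowest located minimum in the gas phase is 38.8 kcal/mol at B3LYP-D3(BJ)/def2-SVP, 36.9 kcal/mol at PBE0-D3(BJ)/def2-SVP, 37.0 kcal/mol at PBE0-D3(BJ)/def2-TZVP, 41.1 kcal/mol at ωB97X-D/def2-SVP and 41.2 kcal/mol at ωB97M-V/def2-TZVP. Against the geometry's own level, going from B3LYP-D3(BJ)/def2-SVP to PBE0-D3(BJ)/def2-SVP//B3LYP-D3(BJ)/def2-SVP, in electronic energy in the gas phase, lowers the barrier, counted from the reactant at its lowest located minimum, by 1.8 kcal/mol. Likewise, going from B3LYP-D3(BJ)/def2-SVP to ωB97X-D/def2-SVP//B3LYP-D3(BJ)/def2-SVP, in electronic energy in the gas phase, raises the barrier, counted from the reactant at its lowest located minimum, by 2.4 kcal/mol.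

Last the medium. Going from the gas phase to a conductor-like polarizable continuum model of toluene at B3LYP-D3(BJ)/def2-SVP, in electronic energy, moves the barrier, counted from the reactant at its lowest located minimum, by 0.0 kcal/mol, which counts as about the same. For the polar medium, going from the gas phase to a conductor-like polarizable continuum model of acetonitrile at B3LYP-D3(BJ)/def2-SVP, in electronic energy, moves the barrier, counted from the reactant at its lowest located minimum, by 0.1 kcal/mol, which counts as about the same.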